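A: The step as drawn is `CC(=O)c1ccc([C:6]#[N+:1][N-:4][C:2](C)=[O:3])cc1>>CC(=O)c1ccc(-[c:6]2[o:3][c:2](C)[n:4][n:1]2)cc1`. C6 carries an aryl ring with an acetyl group on it and is triply bonded to N1, which bears the formal positive charge. N4, next to N1, bears the formal negative charge. On N4 sits C2, which holds a methyl group and the carbonyl oxygen O3.

B: And on the right-hand side?

A: C6-O3 is the new bond. C6-N1 drops from a triple to a double bond, C2-O3 drops to a single bond, and N4-C2 rises to a double bond. N1 and N4 stay bonded to each other, and both end up in the ring. The product holds a five-membered ring. As drawn, from left to right, this step is a ring closure of an N-acyl nitrile imine to a 1,3,4-oxadiazole.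

B: How high is the saddle point on the way there? Is that one number for one saddle point, or several? Which of them depend on the starting point of the count, and which on the level?

A: Energies are given in electronic energy at ωB97M-V/def2-TZVP//B3LYP-D3(BJ)/def2-SVP in the gas phase, unless something else is named, and a barrier is counted from the reactant at its lowest located minimum. For this closure the calculation finds a 4.5 kcal/mol barrier in electronic energy above the reactant at its lowest located minimum at ωB97M-V/def2-TZVP//B3LYP-D3(BJ)/def2-SVP in the gas phase.

B: The path has a reactant end of its own, and that end is a minimum. What does the count from there give?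

A: From that end the step has a 4.4 kcal/mol barrier in electronic energy above the minimum at the reactant end of the path at ωB97M-V/def2-TZVP//B3LYP-D3(BJ)/def2-SVP in the gas phase.

B: Now hold the geometries and change the level. What comes out?

A: Keeping the structures of the saddle point and of the minima on both sides as B3LYP-D3(BJ)/def2-SVP gave them, the barrier in electronic energy above the reactant at its lowest located minimum in the gas phase is 6.0 kcal/mol at B3LYP-D3(BJ)/def2-SVP, 5.8 kcal/mol at B3LYP-D3(BJ)/def2-TZVP, 5.8 kcal/mol at PBE0-D3(BJ)/def2-TZVP, 6.3 kcal/mol at ωB97X-D/def2-TZVP and 4.5 kcal/mol at ωB97M-V/def2-TZVP.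

B: And each shift against the level of the geometries?

A: Take the first of the three: in electronic energy in the gas phase, the change from B3LYP-D3(BJ)/def2-SVP to B3LYP-D3(BJ)/def2-TZVP//B3LYP-D3(BJ)/def2-SVP moves the barrier, counted from the reactant at its lowest located minimum, by 0.2 kcal/mol, which counts as about the same.

B: The next one?

A: Here, in electronic energy in the gas phase, the change from B3LYP-D3(BJ)/def2-SVP to PBE0-D3(BJ)/def2-TZVP//B3LYP-D3(BJ)/def2-SVP moves the barrier, counted from the reactant at its lowest located minimum, by 0.2 kcal/mol, which counts as about the same.

B: And the third?

A: For that one, in electronic energy in the gas phase, the change from B3LYP-D3(BJ)/def2-SVP to ωB97X-D/def2-TZVP//B3LYP-D3(BJ)/def2-SVP moves the barrier, counted from the reactant at its lowest located minimum, by 0.3 kcal/mol, which counts as about the same.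

B: Where does the step lead?

A: The step has a reaction energy in electronic energy between the minima at the two ends of the path at B3LYP-D3(BJ)/def2-SVP in the gas phase that comes to -33.0 kcal/mol. The step shows a reaction energy in electronic energy between the minima at the two ends of the path at ωB97M-V/def2-TZVP//B3LYP-D3(BJ)/def2-SVP in the gas phase that comes to -42.2 kcal/mol.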